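The question is how far along its path the saddle point of this step lies, and where that position stands among steps of the same class. At the reactant end of the path, before any bond has started to change, there are two molecules. One is `COC(=O)C[C:6]#[N+:3][S-:1]`, the other `C[C:7](C=O)=[CH2:9]`. At the other end of the path stands `COC(=O)C[C:6]1=[N:3][S:1][CH2:9][C@:7]1(C)C=O`. As drawn, from left to right, this step is a 1,3-dipolar cycloaddition of a nitrile sulfide to an alkene.

In the nitrile sulfide, three atoms in a chain do the reacting: C6 is triple-bonded to N3, and N3 is bonded to S1. N3 bears a formal positive charge and S1 a formal negative charge. C6 carries one further substituent, a methylene group, and this methylene group bears the methyl ester group. The ester carbonyl carbon is therefore one atom removed from C6. In the alkene, C7 and C9 are joined by a double bond. C9 is a methylene end with two hydrogens on it. C7 bears a methyl group and a formyl group, so it carries no hydrogen.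

Two bonds form. C6-C7 joins the carbon end of the nitrile sulfide to the substituted carbon of the alkene, and S1-C9 joins the sulfur end to the methylene end. C6-N3 drops from a triple to a double bond, and C7-C9 drops to a single bond. No bond breaks outright, and the nitrogen-sulfur bond is a single bond as drawn on both sides. The drawn product carries no formal charges. It is a five-membered ring of S1, N3, C6, C7 and C9. C7 ends up bonded to four carbons: C6, C9, the methyl carbon and the formyl carbon, and it is drawn as a stereocentre. The methylene group with its methyl ester stays on C6, outside the ring, and the methyl and formyl groups stay on C7. The ester group and the formyl group pass through the step as drawn.

At B3LYP-D3(BJ)/def2-SVP in the gas phase: electronic energies, counted from the complex of the two partners; a bond's progress is the share made of its change in Wiberg bond order between the path's two ends. 10.0 kcal/mol up to the saddle point, -29.3 kcal/mol from end to end of the path. At the saddle point C6-C7 measures 2.34 Å (bond order 0.23) and S1-C9 measures 2.49 Å (bond order 0.39). On the mean the two forming bonds have come 31% of their way at the saddle point; the 410 steps of its class computed alike show a median of 27%, eight of ten between 22% and 32%: this step lies at the upper edge of that span. These steps split at their median reaction energy, -33.6 kcal/mol: the more downhill half has its saddle points at a median of 26%, the other half at 29%: in this class the bonds have come less far at the saddle points of the more downhill steps; this step is of the less downhill half. Three classes computed alike, in the order of their median reaction energies, each with that median and with the median of how far the bonds have come at its saddle points: this step's class, 410 steps: -33.6 kcal/mol, 27%; a transfer of two hydrogens from an amine borane to a carbonyl group, 97 steps: -15.3 kcal/mol, 38%; a [2+2] cycloreversion of a beta-lactone to a ketene and a carbonyl compound, 143 steps: +25.4 kcal/mol, 62%. This step's reaction energy is better taken from ωB97M-V/def2-TZVP, which on the same geometries gives -40.2 kcal/mol. At ωB97M-V/def2-TZVP the median reaction energy for this step's class would be about -44 kcal/mol in place of -33.6 kcal/mol.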